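`C[CH:3]([CH3:8])[S@+:4](C)[CH-:5]c1c(F)c(F)c(F)c(F)c1F`

S4 is where I start. It carries a formal plus charge and three carbons: a methyl group, C3 and C5. C3 belongs to an isopropyl group, so it holds a methyl group and C8 besides its bond to S4. C5 carries a formal minus charge and a pentafluorophenyl ring. H8 is one of the hydrogens on C8.

I write the step out: `C[CH:3]([CH3:8])[S@+:4](C)[CH-:5]c1c(F)c(F)c(F)c(F)c1F>>C[CH:3]=[CH2:8].C[S:4][CH2:5]c1c(F)c(F)c(F)c(F)c1F`

The step drawn here, read from left to right, is an alpha',beta elimination of a free sulfonium ylide over five centres, the ylide carbon taking the beta hydrogen, giving an alkene and a sulfide.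

Now I read off the changes. H8-C8 breaks. H8-C5 forms. C3-S4 breaks. C8-C3 rises to a double bond. Five atoms carry all of this: H8, C8, C3, S4 and C5. On the right I see two molecules. One is the alkene, with a methyl group on C3. The other is the sulfide, where S4 has lost its formal charge and keeps its methyl group and C5. C5 now holds the former H8 and the ring, and the ring itself stays as drawn.

The saddle point and the minima on both sides were optimised at B3LYP-D3(BJ)/def2-SVP. Every other level here is a single point on those geometries. So I have questions to settle. How high is the saddle point above the reactant? How far does that number differ from one level to another? And which way does each shift go?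

Unless something else is named, barriers are counted from the reactant at its lowest located minimum and given in electronic energy, in the gas phase, at B3LYP-D3(BJ)/def2-SVP.

I take the shifts level by level, one name after another. First comes the other basis set under the same name. From B3LYP-D3(BJ)/def2-SVP to B3LYP-D3(BJ)/6-31G(d)//B3LYP-D3(BJ)/def2-SVP the barrier, counted from the reactant at its lowest located minimum, moves by 0.4 kcal/mol: the two values count as about the same; both barriers are in electronic energy in the gas phase. Next is the following name, on two basis sets. From B3LYP-D3(BJ)/def2-SVP to M06-2X/6-311+G(d,p)//B3LYP-D3(BJ)/def2-SVP the barrier, counted from the reactant at its lowest located minimum, rises by 6.9 kcal/mol; both barriers are in electronic energy in the gas phase. From B3LYP-D3(BJ)/def2-SVP to M06-2X/def2-TZVP//B3LYP-D3(BJ)/def2-SVP the barrier, counted from the reactant at its lowest located minimum, rises by 10.1 kcal/mol; both barriers are in electronic energy in the gas phase. Two names remain, each on one basis set. From B3LYP-D3(BJ)/def2-SVP to PBE0-D3(BJ)/def2-TZVP//B3LYP-D3(BJ)/def2-SVP the barrier, counted from the reactant at its lowest located minimum, rises by 6.3 kcal/mol; both barriers are in electronic energy in the gas phase. From B3LYP-D3(BJ)/def2-SVP to ωB97M-V/def2-TZVP//B3LYP-D3(BJ)/def2-SVP the barrier, counted from the reactant at its lowest located minimum, rises by 10.7 kcal/mol; both barriers are in electronic energy in the gas phase.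

Now I want the barriers themselves, in the same order of levels, with the geometry's own level at the head. In the calculation, with the saddle point and the minima on both sides kept as optimised at B3LYP-D3(BJ)/def2-SVP, the barrier in electronic energy above the reactant at its lowest located minimum in the gas phase comes to 13.1 kcal/mol at B3LYP-D3(BJ)/def2-SVP, 13.5 kcal/mol at B3LYP-D3(BJ)/6-31G(d), 20.0 kcal/mol at M06-2X/6-311+G(d,p), 23.2 kcal/mol at M06-2X/def2-TZVP, 19.4 kcal/mol at PBE0-D3(BJ)/def2-TZVP and 23.8 kcal/mol at ωB97M-V/def2-TZVP.

That leaves the reaction energies. I take the two sides as separate molecules and keep the same order, again beginning with the geometry's own level. The step has a -18.8 kcal/mol reaction energy at B3LYP-D3(BJ)/def2-SVP in the gas phase, in electronic energy, between the separate, relaxed molecules of the two sides. Beside it I write a -20.9 kcal/mol reaction energy at B3LYP-D3(BJ)/6-31G(d)//B3LYP-D3(BJ)/def2-SVP in the gas phase, in electronic energy, between the separate, relaxed molecules of the two sides. Next comes a -21.3 kcal/mol reaction energy at M06-2X/6-311+G(d,p)//B3LYP-D3(BJ)/def2-SVP in the gas phase, in electronic energy, between the separate, relaxed molecules of the two sides. Then I note a -18.4 kcal/mol reaction energy at M06-2X/def2-TZVP//B3LYP-D3(BJ)/def2-SVP in the gas phase, in electronic energy, between the separate, relaxed molecules of the two sides. The next entry is a -13.3 kcal/mol reaction energy at PBE0-D3(BJ)/def2-TZVP//B3LYP-D3(BJ)/def2-SVP in the gas phase, in electronic energy, between the separate, relaxed molecules of the two sides. I finish with a -18.9 kcal/mol reaction energy at ωB97M-V/def2-TZVP//B3LYP-D3(BJ)/def2-SVP in the gas phase, in electronic energy, between the separate, relaxed molecules of the two sides.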